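In `C/[C:3]([N:1]=[O:9])=[C:8](/C)O` the reacting atoms make up a chain of four: O9 is doubly bonded to N1, N1 is attached to C3, and C3 is doubly bonded to C8. C3 carries a methyl group beside the nitroso group. C8 carries a methyl group and a hydroxyl group. The product `C[C:3]1=[N:1][O:9][C:8]1(C)O` is a four-membered ring in which O9 is joined to C8, and C8 now has four single bonds while keeping its hydroxyl and methyl groups. As drawn, C8-O9 forms, C8-C3 drops to a single bond, C3-N1 rises to a double bond, and N1-O9 drops to a single bond. The whole change is `C/[C:3]([N:1]=[O:9])=[C:8](/C)O>>C[C:3]1=[N:1][O:9][C:8]1(C)O`.

From the structures alone, a forecaster reasoned as follows. The forecaster thought that the hydroxyl and methyl groups on C8 would push electron density onto that carbon, a premise that is probably mistaken, since the hydroxyl's π donation goes mainly to C3 and the nitroso group. It reasoned from that premise that C8 should be a poor partner for the incoming oxygen, though C8 is in fact the electrophilic end of the alkene. The forecaster pictured a small ring product that would have given up the conjugation of the open chain, and it expected the step to cost energy. The forecaster inferred that the transition state should then lie close to the product, with the ring almost closed. The forecaster argued that twisting the conjugated chain, building the small ring and bonding at a supposedly electron-rich carbon should make the climb a demanding one. The forecaster assumed that bond making and the shift of the double bonds would be coupled, so that a single continuous motion without a resting place was expected.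

Following the path requires conventions for energies and bond orders: the level is B3LYP-D3(BJ)/def2-SVP in the gas phase and the energies are given in electronic energy, unless something else is named; a barrier is counted from the minimum at the reactant end of the path. In addition, the charges are IAO charges and the bond orders are of Wiberg's kind, in the IAO basis.

The quantity to watch in the molecule is the separation of O9 from C8. At the reactant end of the changing stretch, at 2% of the stretch of the path in which the bonds change the electronic energy at B3LYP-D3(BJ)/def2-SVP in the gas phase is 17.2 kcal/mol above the minimum at the reactant end of the path, with C8-O9 at 2.44 Å (bond order 0.15). The next thing to locate is the top of the profile, and the transition state comes at 38% of the stretch of the path in which the bonds change. The climb to that point appears as a barrier in electronic energy above the minimum at the reactant end of the path at B3LYP-D3(BJ)/def2-SVP in the gas phase that comes to 23.6 kcal/mol. A single-point treatment on the same geometries yields a barrier in electronic energy above the minimum at the reactant end of the path at ωB97M-V/def2-TZVP//B3LYP-D3(BJ)/def2-SVP in the gas phase that comes to 22.8 kcal/mol. Regarding the height, the blind forecast of 38.0 kcal/mol for the barrier in electronic energy above the minimum at the reactant end of the path at B3LYP-D3(BJ)/def2-SVP in the gas phase came out 14.4 kcal/mol too high.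

Beyond the summit the same contact between O9 and C8 remains the thing to look at, and at 51% of the stretch of the path in which the bonds change the electronic energy at B3LYP-D3(BJ)/def2-SVP in the gas phase is 22.4 kcal/mol above the minimum at the reactant end of the path, with C8-O9 at 2.01 Å (bond order 0.50). The calculation also locates the midpoint of this bond's development: C8-O9 reaches half of its change at 49% of the stretch of the path in which the bonds change. As to where the summit stands relative to the bond changes, the blind forecast that the transition state would be late does not hold: judged by how far the bond changes have come, the transition state is early. The forecast that the path would run in one stage holds: the path runs in one stage.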